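`O=c1o[cH:1][cH:3][cH:7][cH:4]1.C/[CH:8]=[CH:2]/C`

I start with the ring. C4 sits next to the carbonyl carbon of the ester group. C1 sits next to the ring oxygen. C3 and C7 lie between those two ends. In the other partner, C8 and C2 each carry one methyl group.

Here is the reaction as drawn: `O=c1o[cH:1][cH:3][cH:7][cH:4]1.C/[CH:8]=[CH:2]/C>>C[C@@H:8]1[C@H:4]2C(=O)O[C@H:1]([CH:3]=[CH:7]2)[C@H:2]1C`. As drawn, from left to right, this step is a Diels-Alder reaction of a 2-pyrone with an alkene.

I read the changes off the drawing. C4-C8 forms. C1-C2 forms. C8-C2 drops to a single bond. C3-C1 and C4-C7 drop to single bonds, and C7-C3 rises to a double bond.

What should the climb cost? The forecaster reasoned that the ring would give up a partial stabilisation on reacting. It reasoned that the ester group would draw electron density from the diene termini. The forecaster thought the methyl groups were only weak donors, so it expected no strong polarisation to help. The forecaster expected those methyl groups to get in the way at both forming bonds. It expected the bridged framework to keep the transition state tight.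

What about the far end of the path? The forecaster expected two pi bonds turning into two sigma bonds to release energy, and it reasoned that the lost ring stabilisation and the bridged framework would give part of that back.

Now I need an energy. Unless something else is named, barriers are counted from the separated molecules and given in electronic energy, in the gas phase, at ωB97M-V/def2-TZVP//B3LYP-D3(BJ)/def2-SVP. For the saddle point, the calculation gives a barrier that comes to 21.8 kcal/mol above the separated molecules, in electronic energy at ωB97M-V/def2-TZVP//B3LYP-D3(BJ)/def2-SVP in the gas phase. The blind forecast of 28.0 kcal/mol for the barrier in electronic energy above the separated molecules at ωB97M-V/def2-TZVP//B3LYP-D3(BJ)/def2-SVP in the gas phase proved 6.2 kcal/mol too high.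

Next question: where does the count start? The separated molecules are one zero. The complex of the two partners is the other. I commit to comparing them. Counted from the complex of the two partners the barrier in electronic energy at B3LYP-D3(BJ)/def2-SVP in the gas phase is 6.5 kcal/mol higher than counted from the separated molecules. One caution: in a basis of this size each partner borrows the other's basis functions once the two are close, which lowers the complex and the transition state by a few kcal/mol against the separated molecules (basis-set superposition). I go back to the method I began with. From the complex, I now have a barrier that comes to 26.8 kcal/mol above the complex of the two partners, in electronic energy at ωB97M-V/def2-TZVP//B3LYP-D3(BJ)/def2-SVP in the gas phase.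

I turn to the method itself. I keep the geometries and change only the energy evaluation. With the saddle point and the minima on both sides kept as optimised at B3LYP-D3(BJ)/def2-SVP, the barrier in electronic energy above the separated molecules in the gas phase comes to 17.9 kcal/mol at B3LYP-D3(BJ)/def2-SVP, 21.7 kcal/mol at B3LYP-D3(BJ)/def2-TZVP, 22.3 kcal/mol at ωB97X-D/6-311+G(d,p), 24.4 kcal/mol at ωB97X-D/def2-TZVP and 21.8 kcal/mol at ωB97M-V/def2-TZVP.

I take each shift in turn against the geometry's own level. Going from B3LYP-D3(BJ)/def2-SVP to B3LYP-D3(BJ)/def2-TZVP//B3LYP-D3(BJ)/def2-SVP, in electronic energy in the gas phase, raises the barrier, counted from the separated molecules, by 3.8 kcal/mol. Next I take the second functional in its first basis. Going from B3LYP-D3(BJ)/def2-SVP to ωB97X-D/6-311+G(d,p)//B3LYP-D3(BJ)/def2-SVP, in electronic energy in the gas phase, raises the barrier, counted from the separated molecules, by 4.4 kcal/mol. The same functional has one more entry. Going from B3LYP-D3(BJ)/def2-SVP to ωB97X-D/def2-TZVP//B3LYP-D3(BJ)/def2-SVP, in electronic energy in the gas phase, raises the barrier, counted from the separated molecules, by 6.5 kcal/mol.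

Last comes the medium. I begin with one solvent. The barrier, counted from the separated molecules, moves by 0.1 kcal/mol on the way from the gas phase into a conductor-like polarizable continuum model of acetonitrile, at B3LYP-D3(BJ)/def2-SVP, in electronic energy: the two values count as about the same. Then I take its second model. The barrier, counted from the separated molecules, moves by 0.2 kcal/mol on the way from the gas phase into the SMD (solvation model based on density) continuum model of acetonitrile, at B3LYP-D3(BJ)/def2-SVP, in electronic energy: the two values count as about the same. Now I go to the other solvent. The barrier, counted from the separated molecules, moves by 0.1 kcal/mol on the way from the gas phase into a conductor-like polarizable continuum model of toluene, at B3LYP-D3(BJ)/def2-SVP, in electronic energy: the two values count as about the same. Its second model comes next. The barrier, counted from the separated molecules, moves by 0.6 kcal/mol on the way from the gas phase into the SMD (solvation model based on density) continuum model of toluene, at B3LYP-D3(BJ)/def2-SVP, in electronic energy: the two values count as about the same.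

Where does the step lead? The path ends with a -25.3 kcal/mol reaction energy between the minima at the two ends of the path, in electronic energy at ωB97M-V/def2-TZVP//B3LYP-D3(BJ)/def2-SVP in the gas phase. The double-zeta basis gives a -18.6 kcal/mol reaction energy between the minima at the two ends of the path, in electronic energy at B3LYP-D3(BJ)/def2-SVP in the gas phase. The two sides show a -30.3 kcal/mol reaction energy between the separate, relaxed molecules of the two sides, in electronic energy at ωB97M-V/def2-TZVP//B3LYP-D3(BJ)/def2-SVP in the gas phase. The blind forecast of -20.0 kcal/mol for the reaction energy in electronic energy between the separate, relaxed molecules of the two sides at ωB97M-V/def2-TZVP//B3LYP-D3(BJ)/def2-SVP in the gas phase proved 10.3 kcal/mol too high.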